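`Cc1ccc(C(=O)[N:7]=[S@@:6](C)[CH2:9][CH3:5])cc1`

I must make H5-N7 and break H5-C5 and C9-S6 in `Cc1ccc(C(=O)[N:7]=[S@@:6](C)[CH2:9][CH3:5])cc1>>[CH2:5]=[CH2:9].Cc1ccc(C(=O)[NH:7][S:6]C)cc1`. I read the left side atom by atom. S6 carries a methyl group, a double bond to N7 and the two-carbon chain through C9. C5 is the far end of that chain, and it holds H5. N7 carries the aroyl group. On the right, the former H5 sits on N7. S6 keeps N7 and its methyl group, and it has lost the chain. C5-C9 rises to a double bond, and S6-N7 drops to a single bond.

The step drawn here, read from left to right, is a syn elimination of a sulfilimine over five centres, the nitrogen taking the beta hydrogen, giving an alkene and a sulfenamide.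

Now I need numbers, and I have three questions. How high is the saddle point? What does each other level give for this same saddle point? How far does each of them lie from the level of the geometry?

I fix the structures before anything else. The saddle point and the minima on both sides come from an optimisation at B3LYP-D3(BJ)/def2-SVP in gas phase. Every other level is a single point on those geometries. What follows is electronic energy at B3LYP-D3(BJ)/def2-SVP in the gas phase wherever nothing else is named, with each barrier counted from the reactant at its lowest located minimum. The calculation gives a barrier of 24.7 kcal/mol in electronic energy above the reactant at its lowest located minimum at B3LYP-D3(BJ)/def2-SVP in the gas phase.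

I take the other levels one at a time. I change the basis set alone and arrive at a barrier of 28.0 kcal/mol in electronic energy above the reactant at its lowest located minimum at B3LYP-D3(BJ)/6-31G(d)//B3LYP-D3(BJ)/def2-SVP in the gas phase. I keep that basis set, change the functional, and get a barrier of 31.9 kcal/mol in electronic energy above the reactant at its lowest located minimum at M06-2X/6-31G(d)//B3LYP-D3(BJ)/def2-SVP in the gas phase. A third functional with a third basis set brings a barrier of 34.3 kcal/mol in electronic energy above the reactant at its lowest located minimum at ωB97X-D/def2-TZVP//B3LYP-D3(BJ)/def2-SVP in the gas phase.

The two sides of the reaction need their own numbers. For the level of the geometry I write down a 1.4 kcal/mol reaction energy in electronic energy between the separate, relaxed molecules of the two sides at B3LYP-D3(BJ)/def2-SVP in the gas phase. The change of basis set brings a 5.2 kcal/mol reaction energy in electronic energy between the separate, relaxed molecules of the two sides at B3LYP-D3(BJ)/6-31G(d)//B3LYP-D3(BJ)/def2-SVP in the gas phase. The change of functional brings a 4.4 kcal/mol reaction energy in electronic energy between the separate, relaxed molecules of the two sides at M06-2X/6-31G(d)//B3LYP-D3(BJ)/def2-SVP in the gas phase. The third level closes the row with a 5.1 kcal/mol reaction energy in electronic energy between the separate, relaxed molecules of the two sides at ωB97X-D/def2-TZVP//B3LYP-D3(BJ)/def2-SVP in the gas phase.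

That leaves the third question, and I keep the same order of levels. I begin with the level that differs in basis set alone: in electronic energy in the gas phase, the change from B3LYP-D3(BJ)/def2-SVP to B3LYP-D3(BJ)/6-31G(d)//B3LYP-D3(BJ)/def2-SVP raises the barrier, counted from the reactant at its lowest located minimum, by 3.3 kcal/mol. I move on to the second single point: in electronic energy in the gas phase, the change from B3LYP-D3(BJ)/def2-SVP to M06-2X/6-31G(d)//B3LYP-D3(BJ)/def2-SVP raises the barrier, counted from the reactant at its lowest located minimum, by 7.2 kcal/mol. I end with the third: in electronic energy in the gas phase, the change from B3LYP-D3(BJ)/def2-SVP to ωB97X-D/def2-TZVP//B3LYP-D3(BJ)/def2-SVP raises the barrier, counted from the reactant at its lowest located minimum, by 9.6 kcal/mol.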